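Here is the step you brought me, with your question of what it costs to carry the thienyl ring from boron to palladium: `[Pd+:2](<-[P:1](c1ccccc1)(c1ccccc1)c1ccccc1)([c:3]1cc(/C(=N\O)CSc2[nH]c3ccccc3n2)ccc1O)<-[OH:5][B-:4](O)([c:6]1sccc1)O>>[Pd:2](<-[P:1](c1ccccc1)(c1ccccc1)c1ccccc1)(<-[OH:5][B:4](O)O)([c:6]1cccs1)[c:3]1cc(ccc1O)/C(=N\O)CSc1nc2c([nH]1)cccc2` Begin at the far end of the start, at the benzimidazole ring. Its carbon between the nitrogens carries a sulfur, and that sulfur leads through a methylene to the oxime carbon. The oxime keeps its hydroxyl on nitrogen, and its carbon sits on a phenol ring. Follow that ring to C3, the atom beside the hydroxyl-bearing carbon, and you reach Pd2. The metal also holds a phosphine. The phosphine is triphenylphosphine, bound through P1. The last group on Pd2 arrives through O5, a hydroxyl oxygen on B4. B4 carries further hydroxyl groups and the thienyl carbon C6, which stands next to the ring sulfur. The drawing leaves it out, but C6 bridges B4 and Pd2 from the start. What happens here is the transmetalation of an aryl boronate to palladium. Pd2-C6 forms and C6-B4 breaks. Both energies and geometries stem from the neural network potential OrbMol v2.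

The forecaster looked at this drawing and reasoned from it alone. The forecaster read the start as a cationic palladium centre, with the electron-rich C6 already leaning into the site opposite P1 and the borate held through O5, opposite C3, and judged the ring of Pd2, O5, B4 and C6 pre-organised, so that little reorganisation was needed. The forecaster took the C6-B4 bond to be already weakened, as B4 was anionic, and thought the carbon next to sulfur a good nucleophile. The forecaster reasoned that the phosphine left the site opposite it electrophilic, while the strongly donating C3 kept the Pd2-O5 bond long and flexible, which helped B4 pull away. On those grounds the forecaster anticipated a low barrier, with some cost from strain in the small ring, and a saddle point fairly early to central, with C6 tightening onto Pd2 as B4 slid away. The forecaster also thought the product clearly downhill, as a strong palladium-carbon bond formed and the separated charges collapsed, with the lost boron-carbon bond and the weak hold on O5 limiting the gain.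

Now the calculation. The potential was built to copy ωB97M-V in def2-TZVPD. Your question comes first. Barriers count from the starting form, in gas-phase electronic energy. The step costs a climb of 12.2 kcal/mol to the saddle point. The barrier belongs to one initial conformer. On the barrier the forecaster offered 10.0 kcal/mol, which is 2.2 kcal/mol too low. The second minimum sits 4.7 kcal/mol below the first, which leaves a barrier of 16.9 kcal/mol for the way back. On the end minus the start the forecaster offered -16.0 kcal/mol, which is 11.3 kcal/mol too low.

Now the atoms along the path. At the top C6 stands opposite P1, and O5 opposite C3. At the top Pd2-C6 comes to 2.11 Å; it is 2.34 Å at the outset and 2.04 Å at the finish. For the forming bond at the transition state the forecast came to 2.20 Å, 0.09 Å too long. At the outset C6-B4 is 1.65 Å, at the top 2.04 Å. The guess of 1.85 Å for the breaking bond at the saddle point came out 0.19 Å too short. The bonds that stay come next. At the outset Pd2-O5 is 2.13 Å, at the top 2.16 Å, and Pd2-P1 comes to 2.29 Å at the top, against 2.24 Å at the outset and 2.33 Å at the finish. Around the metal, the angles read as follows. The angle C6-Pd2-O5 goes from 66° at the outset to 77° at the top and to 91° at the finish. The angle C3-Pd2-O5 is 171° at the outset, 170° at the top and 177° at the finish. Boron gives the last reading. The total of the angles between the oxygens at B4 moves from 331° through 345° at the top to 360°. Only this step of the coupling was computed, starting from the bound boronate.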